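`COc1ccc([C@H:7]([CH2:4][CH:2]=[CH2:3])[CH:8]=[CH2:1])cc1`

C7 bears one hydrogen and three carbon groups: a benzene ring with a methoxy group at the opposite ring position, a vinyl group made of C8 and C1, and an allyl group that runs from C4 through C2 to C3. C7 is saturated, so neither double bond of the chain is joined directly to the ring. The step as drawn is `COc1ccc([C@H:7]([CH2:4][CH:2]=[CH2:3])[CH:8]=[CH2:1])cc1>>COc1ccc(/[CH:7]=[CH:8]/[CH2:1][CH2:3][CH:2]=[CH2:4])cc1`.

Which bonds change? C3-C1 forms and C4-C7 breaks. C7-C8 rises to a double bond, and so does C2-C4, while C3-C2 and C8-C1 each drop to a single bond. The new C7-C8 double bond stands directly on the ring. The reacting atoms make a ring of six atoms at the saddle point, in the chair shape. The step drawn here, read from left to right, is a Cope rearrangement.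

What should the structures lead to, before any energy is known? The forecaster reasoned that the aryl group on C7 could stabilise the partial radical character developing there. It thought that the developing conjugation with the ring would be partly felt at the saddle point. The barrier should therefore come out beneath that of the unsubstituted parent. The forecaster argued that conjugation and added alkyl substitution at the new double bond would pay for the change, though it was mistaken about the alkyl substitution, as the only substituent gained is the aryl group. The product should therefore lie below the reactant.

How high is the barrier? Here, unless the sentence names something else, read every energy as electronic energy at ωB97M-V/def2-TZVP on geometries from B3LYP-D3(BJ)/def2-SVP in the gas phase and every barrier as measured from the reactant at its lowest located minimum. The step faces a barrier that comes to 35.6 kcal/mol above the reactant at its lowest located minimum, in electronic energy at ωB97M-V/def2-TZVP//B3LYP-D3(BJ)/def2-SVP in the gas phase. The blind forecast of 29.0 kcal/mol for the barrier in electronic energy above the reactant at its lowest located minimum at ωB97M-V/def2-TZVP//B3LYP-D3(BJ)/def2-SVP in the gas phase proved 6.6 kcal/mol too low.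

How does the count look from the other starting point, the minimum at the reactant end of the path? Here the step has a barrier that comes to 34.9 kcal/mol above the minimum at the reactant end of the path, in electronic energy at ωB97M-V/def2-TZVP//B3LYP-D3(BJ)/def2-SVP in the gas phase.

What do other levels make of the same saddle point? One set of structures, the saddle point and the minima on both sides as optimised at B3LYP-D3(BJ)/def2-SVP, gives a barrier in electronic energy above the reactant at its lowest located minimum in the gas phase of 28.0 kcal/mol at B3LYP-D3(BJ)/def2-SVP, 29.8 kcal/mol at B3LYP/6-31G(d), 28.1 kcal/mol at B3LYP-D3(BJ)/def2-TZVP, 32.1 kcal/mol at M06-2X/6-31G(d) and 35.6 kcal/mol at ωB97M-V/def2-TZVP. Taking the shifts one at a time, going from B3LYP-D3(BJ)/def2-SVP to B3LYP/6-31G(d)//B3LYP-D3(BJ)/def2-SVP, in electronic energy in the gas phase, raises the barrier, counted from the reactant at its lowest located minimum, by 1.8 kcal/mol. Next, going from B3LYP-D3(BJ)/def2-SVP to B3LYP-D3(BJ)/def2-TZVP//B3LYP-D3(BJ)/def2-SVP, in electronic energy in the gas phase, moves the barrier, counted from the reactant at its lowest located minimum, by 0.1 kcal/mol: the two values count as about the same. Then, going from B3LYP-D3(BJ)/def2-SVP to M06-2X/6-31G(d)//B3LYP-D3(BJ)/def2-SVP, in electronic energy in the gas phase, raises the barrier, counted from the reactant at its lowest located minimum, by 4.1 kcal/mol.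

Does a surrounding medium move the barrier? At B3LYP-D3(BJ)/def2-SVP, in electronic energy, a conductor-like polarizable continuum model of toluene in place of the gas phase moves the barrier, counted from the reactant at its lowest located minimum, by 0.1 kcal/mol: the two values count as about the same, and at B3LYP-D3(BJ)/def2-SVP, in electronic energy, the SMD (solvation model based on density) continuum model of toluene in place of the gas phase moves the barrier, counted from the reactant at its lowest located minimum, by 0.5 kcal/mol: the two values count as about the same. For the other solvent the answer runs in parallel: at B3LYP-D3(BJ)/def2-SVP, in electronic energy, a conductor-like polarizable continuum model of acetonitrile in place of the gas phase moves the barrier, counted from the reactant at its lowest located minimum, by 0.1 kcal/mol: the two values count as about the same, and at B3LYP-D3(BJ)/def2-SVP, in electronic energy, the SMD (solvation model based on density) continuum model of acetonitrile in place of the gas phase moves the barrier, counted from the reactant at its lowest located minimum, by 0.5 kcal/mol: the two values count as about the same.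

Where does the step lead? The step brings a reaction energy of -3.5 kcal/mol between the reactant and the product, each at its lowest located minimum, in electronic energy at ωB97M-V/def2-TZVP//B3LYP-D3(BJ)/def2-SVP in the gas phase. The blind forecast of -7.0 kcal/mol for the reaction energy in electronic energy between the reactant and the product, each at its lowest located minimum at ωB97M-V/def2-TZVP//B3LYP-D3(BJ)/def2-SVP in the gas phase proved 3.5 kcal/mol too low. The path closes with a reaction energy of -3.9 kcal/mol between the minima at the two ends of the path, in electronic energy at ωB97M-V/def2-TZVP//B3LYP-D3(BJ)/def2-SVP in the gas phase. The same path carries a reaction energy of -6.4 kcal/mol between the minima at the two ends of the path, in electronic energy at B3LYP-D3(BJ)/def2-SVP in the gas phase.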